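Let us put the whole thing on the board and read off what sits where: `CC(=O)N(C)c1cccc(-[c:9]2[n:5][s:1][c:2](=O)[o:8]2)c1>>CC(=O)N(C)c1cccc([C:9]#[N+:5][S-:1])c1.O=[C:2]=[O:8]`. On the left stands a five-membered heterocycle joined to a benzene ring. C9 is the ring carbon that carries this benzene ring. At the meta position of the benzene ring sits an amide nitrogen, and that nitrogen bears a methyl group and an acetyl group. C2 carries an exocyclic carbonyl oxygen, and its neighbours within the ring are S1 and O8. O8 links C2 to C9, while N5 links C9 to S1. N5 and S1 carry no substituents outside the ring.

As drawn, from left to right, this step is a loss of carbon dioxide from a 1,3,4-oxathiazol-2-one to a nitrile sulfide.

On the right the benzene ring and its amide group are drawn unchanged. C9 stays attached to the benzene ring and is now triple-bonded to N5, with a formal plus charge on N5 and a formal minus charge on S1. C2 keeps both of its oxygens. S1 is left bonded to N5 alone. As drawn, two bonds break, C9-O8 and S1-C2, and C2-O8 rises to a double bond.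

Two matters are open for us, the place of the transition state and the order of the bond changes. We need our conventions for both. Unless something else is named, an energy here is an electronic energy at B3LYP-D3(BJ)/def2-SVP in the gas phase, and a barrier is counted from the minimum at the reactant end of the path. The bond orders are of Wiberg's kind, in the IAO basis and the charges are IAO charges.

Where on the path does the transition state lie? The transition state lies at 48% of the stretch of the path in which the bonds change. We look at C9-O8 and S1-C2 there: at 48% of the stretch of the path in which the bonds change the electronic energy at B3LYP-D3(BJ)/def2-SVP in the gas phase is 33.7 kcal/mol above the minimum at the reactant end of the path, with C9-O8 at 2.05 Å (bond order 0.27), S1-C2 at 2.18 Å (0.54). For the height of this saddle point the calculation finds a barrier of 33.7 kcal/mol in electronic energy above the minimum at the reactant end of the path at B3LYP-D3(BJ)/def2-SVP in the gas phase. Beside it we place a barrier of 41.3 kcal/mol in electronic energy above the minimum at the reactant end of the path at ωB97M-V/def2-TZVP//B3LYP-D3(BJ)/def2-SVP in the gas phase.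

At the transition state, which of the two breaking bonds has come further? At the transition state, C9-O8 is further along than S1-C2. Do the two bonds break together or one after the other? Along the path S1-C2 lags behind C9-O8. Where does each bond reach its midpoint? C9-O8 is half changed at 32% of the stretch of the path in which the bonds change, and S1-C2 is half changed at 49% of that stretch. Along the path the bonds change in one stage. How far have the bond changes come at the saddle point? Judged by how far the bond changes have come at the transition state, 61% on average (under 40% early, over 60% late), the transition state is late; the per cent of the stretch says where it lies on the way, which is another measure.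

Next we return to C9-O8 and S1-C2 once more: at 73% of the stretch of the path in which the bonds change the electronic energy at B3LYP-D3(BJ)/def2-SVP in the gas phase is 27.7 kcal/mol above the minimum at the reactant end of the path, with C9-O8 at 2.31 Å (bond order 0.07), S1-C2 at 2.43 Å (0.27). At 73% of that stretch the path is not yet at its end: the energy there lies 19.8 kcal/mol above the minimum at the product end of the path. The calculation gives a 7.9 kcal/mol reaction energy in electronic energy between the minima at the two ends of the path at B3LYP-D3(BJ)/def2-SVP in the gas phase. With the geometries unchanged, a better level, ωB97M-V/def2-TZVP, gives this step a reaction energy of +17.4 kcal/mol.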